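What barrier, what length of the forming bond and what kind of transition state belong to the step `CC(=O)N(C)[C:4](/[CH:3]=[CH:5]\[CH:7]=[CH2:8])=[C:9]=O>>CC(=O)N(C)[C:4]1=[CH:3][CH:5]=[CH:7][CH2:8][C:9]1=O`?

On first sight of the structures the forecaster reasoned that the two diene double bonds and the ketene carbon-carbon double bond would supply six electrons over the chain C9, C4, C3, C5, C7, C8. Read from the drawing, this chain starts at the central ketene carbon C9 and ends at the methylene carbon C8. The amide nitrogen on C4 also carries a methyl group and an acetyl group. The bond C9-C8 forms. C9-C4 drops to a single bond, C3-C5 drops to a single bond and C7-C8 drops to a single bond, while C4-C3 rises to a double bond and C5-C7 rises to a double bond. C9 keeps its oxygen as a ketone, and the product carries a six-membered ring.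

The step drawn here, read from left to right, is a six-electron ring closure of a dienylketene to a cyclohexa-2,4-dienone.

The forecaster judged the ketene a good partner for this closure. It reasoned that the central ketene carbon should be electrophilic and that the terminal diene carbon should be nucleophilic. It pictured a polarized closure with something of a nucleophilic addition about it. The forecaster thought the ketene would give up its cumulated arrangement for an ordinary ketone, and it reasoned that the step would be strongly downhill. The forecaster argued that the amide nitrogen should donate into the ketene system and should lower the barrier further. It expected the acetyl group to temper this donation without changing the picture. The forecaster concluded that such a well-organized closure should have a low barrier. It judged that the transition state should be early. The forecaster reasoned that the ketene carbon was so reactive that the forming bond should still be long at that point.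

Now to the calculation. Unless something else is named, an energy here is an electronic energy at ωB97M-V/def2-TZVP on geometries from B3LYP-D3(BJ)/def2-SVP in the gas phase, and a barrier is counted from the reactant at its lowest located minimum. The optimised saddle point carries a single imaginary frequency of 320i cm-1, and the path runs in one stage. Between the two ends of the step the calculation sets a reaction energy in electronic energy between the separate, relaxed molecules of the two sides at ωB97M-V/def2-TZVP//B3LYP-D3(BJ)/def2-SVP in the gas phase that comes to -30.4 kcal/mol.

For the climb to the saddle point, the barrier in electronic energy above the reactant at its lowest located minimum in the gas phase, always with the saddle point and the minima on both sides as optimised at B3LYP-D3(BJ)/def2-SVP, comes to 8.2 kcal/mol at B3LYP-D3(BJ)/def2-SVP, 9.2 kcal/mol at B3LYP-D3(BJ)/def2-TZVP, 9.4 kcal/mol at M06-2X/6-31G(d), 8.1 kcal/mol at PBE0-D3(BJ)/def2-TZVP and 10.2 kcal/mol at ωB97M-V/def2-TZVP. The blind forecast of 11.0 kcal/mol for the barrier in electronic energy above the reactant at its lowest located minimum at ωB97M-V/def2-TZVP//B3LYP-D3(BJ)/def2-SVP in the gas phase was 0.8 kcal/mol too high, which counts as a hit.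

The medium comes next: going from the gas phase to the SMD (solvation model based on density) continuum model of toluene at B3LYP-D3(BJ)/def2-SVP, in electronic energy, moves the barrier, counted from the reactant at its lowest located minimum, by 0.8 kcal/mol, which counts as about the same. Likewise, going from the gas phase to the SMD (solvation model based on density) continuum model of acetonitrile at B3LYP-D3(BJ)/def2-SVP, in electronic energy, moves the barrier, counted from the reactant at its lowest located minimum, by 0.5 kcal/mol, which counts as about the same.

Then the new bond itself. The optimised structures put C9-C8 at 1.53 Å at the product end of the path. The saddle point stands with C9-C8 at 2.33 Å at the transition state. The forecast of 2.25 Å for C9-C8 was 0.08 Å too short, which counts as a hit.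

The remaining question is the look of the transition state, and for that the bond orders are needed: by bond order is meant the Wiberg bond order in the IAO basis, by charge the IAO charge, at B3LYP-D3(BJ)/def2-SVP. Among the bonds being made, the saddle point shows C9-C8 with a bond order of 0.22 at the transition state, C4-C3 with a bond order of 1.22 and C5-C7 with a bond order of 1.23. The other three bonds carry C9-C4 with a bond order of 1.41, C3-C5 with a bond order of 1.60 and C7-C8 with a bond order of 1.67. C9-C8 stands at 20% of its change in bond order. The blind forecast that the transition state would be early holds: the saddle point is early.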